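Both reactants are six-membered rings of one sulfur and five carbons, and in both the ring carbon bonded to sulfur on the saturated side carries two methyl groups. The phenoxy member runs as `C[C:6]1(C)[S:2][CH:8]=[CH:5][CH:7]=[C:4]1Oc1ccccc1>>C[C:6](C)=[C:4](Oc1ccccc1)/[CH:7]=[CH:5]\[CH:8]=[S:2]`, and the hydrogen member as `C[C:6]1(C)[CH:4]=[CH:7][CH:5]=[CH:8][S:2]1>>C[C:6](C)=[CH:4]/[CH:7]=[CH:5]\[CH:8]=[S:2]`.

What happens to the ring is also common to both. S2-C6 breaks and the ring opens to a chain. S2-C8 rises to a double bond, as do C6-C4 and C7-C5, while C4-C7 and C5-C8 drop to single bonds.

What differs? One group on C4: a phenoxy group in one reactant, a hydrogen in the other. C4 is bonded to C6, the carbon that loses its bond to sulfur, which places the change next to the breaking bond. Does this group alter the barrier? Does it alter the transition state, and where the step ends?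

The barrier comes first. The level is ωB97M-V/def2-TZVP//B3LYP-D3(BJ)/def2-SVP in the gas phase and the energies are given in electronic energy, unless something else is named; a barrier is counted from the reactant at its lowest located minimum. The phenoxy member has a barrier of 31.9 kcal/mol in electronic energy above the reactant at its lowest located minimum at ωB97M-V/def2-TZVP//B3LYP-D3(BJ)/def2-SVP in the gas phase for the phenoxy member. The hydrogen member has a barrier of 30.9 kcal/mol in electronic energy above the reactant at its lowest located minimum at ωB97M-V/def2-TZVP//B3LYP-D3(BJ)/def2-SVP in the gas phase for the hydrogen member. Set side by side, the barrier in electronic energy above the reactant at its lowest located minimum at ωB97M-V/def2-TZVP//B3LYP-D3(BJ)/def2-SVP in the gas phase of the phenoxy member lies 1.1 kcal/mol above that of the hydrogen member.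

How far has the ring opening come at the saddle point? The charges are IAO charges and the bond orders are of Wiberg's kind, in the IAO basis, at B3LYP-D3(BJ)/def2-SVP. In the calculation, the transition state is late in both members.

Next comes the breaking bond, with sulfur at one end of it. Here the two members are about the same in the S2-C6 distance and the charge on S2, all at the transition state.

And the other end of that bond, the carbon beside the substituted position? For this atom, the charge on C6 at the transition state of the hydrogen member, 0.13 e, is more positive than that at the transition state of the phenoxy member, 0.10 e.

Where does the step end? Each chain carries a carbon-sulfur double bond at one end and the two methyl groups on a carbon-carbon double bond at the other. Comparing the two sides of each step, the reaction energy in electronic energy between the separate, relaxed molecules of the two sides at ωB97M-V/def2-TZVP//B3LYP-D3(BJ)/def2-SVP in the gas phase for the phenoxy member, 20.2 kcal/mol, is higher than that for the hydrogen member, 17.2 kcal/mol.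

One question remains: how do the two barriers stand with the method that supplied the geometries? Computed that way, the barrier in electronic energy above the reactant at its lowest located minimum at B3LYP-D3(BJ)/def2-SVP in the gas phase for the hydrogen member, 22.6 kcal/mol, and that for the phenoxy member, 22.8 kcal/mol, are about the same.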